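`Br[C:1]([CH:4]=[CH2:5])=[CH2:7].O=[N+]([O-])[C:9]#[C:8]C(F)(F)F>>O=[N+]([O-])[C:9]1=[C:8](C(F)(F)F)[CH2:5][CH:4]=[C:1](Br)[CH2:7]1`

`C[C:1]([CH:4]=[CH2:5])=[CH2:7].O=[N+]([O-])[C:9]#[C:8]C(F)(F)F>>C[C:1]1=[CH:4][CH2:5][C:8](C(F)(F)F)=[C:9]([N+](=O)[O-])[CH2:7]1`

Read from left to right, both reactions drawn here are of one class: each is a Diels-Alder reaction with an alkyne as the dienophile.

The single change between the two structures is the group on C1: a bromine atom in the bromo member, a methyl group in the methyl member. Everything else in the drawings is shared. Each diene is an open chain of four carbons, C7, C1, C4 and C5, with double bonds C1-C7 and C5-C4; C5 and C7 are its terminal methylene carbons. The alkyne is the same molecule in both members: its triple bond C8-C9 carries a trifluoromethyl group on C8 and a nitro group on C9. Two bonds form, C5-C8 and C7-C9, and none breaks. In the same step C1-C7 and C5-C4 each drop to a single bond, C4-C1 rises to a double bond, and C8-C9 drops to a double bond. The varied group sits on C1, an atom that gains no new bond, directly next to C7, which gains the new bond C7-C9; C4 lies between C1 and C5. Each product is a six-membered carbon ring, C1, C4, C5, C8, C9 and C7, with ring double bonds C4-C1 and C8-C9 separated by the methylene carbons C5 and C7. The nitro group remains on C9, the trifluoromethyl group on C8, and the varied group on C1.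

Either member's barrier starts from the separated molecules; electronic energy and the gas phase apply to every barrier here; two barriers that lie 1.0 kcal/mol or less apart count as too close to call; one set of geometries, from B3LYP-D3(BJ)/def2-SVP, serves both levels. At B3LYP/def2-SVP the calculation gives 13.1 kcal/mol for the bromo member and 11.4 kcal/mol for the methyl member, a gap of 1.7 kcal/mol with the methyl member as the lower. At B3LYP-D3(BJ)/def2-SVP the barrier is 4.5 kcal/mol for the bromo member and 2.8 kcal/mol for the methyl member: the methyl member has the lower barrier, by 1.7 kcal/mol. From B3LYP/def2-SVP to B3LYP-D3(BJ)/def2-SVP the bromo member's barrier moves by -8.6 kcal/mol and the methyl member's by -8.6 kcal/mol: taken as the methyl member's barrier less the bromo member's, the gap is -1.7 kcal/mol before the change and after, the same to the tenth. Over 215 counted pairs, made of 239 reactions of this class, the median size of a barrier's move is 8.9 kcal/mol, that of a gap's move 0.4 kcal/mol; 1.2 kcal/mol or less is the move of eight gaps in ten; where the gap is called at B3LYP/def2-SVP, in 133 pairs, the order holds at B3LYP-D3(BJ)/def2-SVP in 114, turns in none and is too close to call in 19; this pair is one of those counted. If a further pair of this class is in question, the gap at B3LYP/def2-SVP carries over to B3LYP-D3(BJ)/def2-SVP as it is, within 1.2 kcal/mol in eight cases of ten; against a gap's 0.4 kcal/mol, a barrier's own median move is 8.9 kcal/mol: twice as much or more; these numbers leave aside how near either level comes to the truth. With 0.0 kcal/mol, the move of this pair's gap lies within the allowance of 1.2 kcal/mol; the pair's order holds: the methyl member has the lower barrier at B3LYP/def2-SVP and at B3LYP-D3(BJ)/def2-SVP.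

How often such an estimate holds was counted on some computed cases of the class; for further cases it may hold less often.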